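Notes to self on the shift in `[H]/N=[CH:7]/[C:4](=[O:3])[C:1](N)=[C:5](N)[NH2:8]>>[H]/N=[CH:7]/[C:5](N)([C:1](N)=[C:4]=[O:3])[NH2:8]`. Start with what sits where in the reactant `[H]/N=[CH:7]/[C:4](=[O:3])[C:1](N)=[C:5](N)[NH2:8]`. C7 is the carbon of the iminomethyl group and is bonded to the carbonyl carbon C4, which carries O3. C4 is bonded to C1, which bears one amino group and is drawn with a double bond to C5. C5 carries two amino groups, one of them N8. In the product `[H]/N=[CH:7]/[C:5](N)([C:1](N)=[C:4]=[O:3])[NH2:8]` the iminomethyl group stands on C5, now a carbon with four single bonds, while C1, C4 and O3 are drawn as a cumulated chain, a ketene. So the bookkeeping is short. The bond C4-C7 breaks. The bond C5-C7 forms. The bond C4-C1 rises to a double bond. The bond C1-C5 drops to a single bond. The reacting atoms C7, C4, C1 and C5 make a ring of four atoms at the transition state.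

What would one expect from the drawings alone? The forecaster reasoned that a shift of a carbon group across three atoms would not go smoothly in one motion, so it expected the framework to come apart and then reassemble. It pictured C4-C7 stretching with the electron pair going toward C7, and it thought that the positive character left at C4 would be passed through C1 to C5 and taken up by the two amino groups there. C7 would then swing over and bond to C5. The forecaster concluded that the cleavage would run ahead of the bond formation, and that the path through its one transition state would show two stages. It judged that the reactant would give up its conjugation and a strong carbonyl, so the transition state should be late, though it was mistaken about the carbonyl: the C4-O3 double bond is kept in the ketene. Cutting a carbon-carbon bond at an acyl carbon should cost a lot, and the forecaster expected a barrier to go with that.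

Now along the path. Two conventions: bond orders are Wiberg bond orders in the IAO basis, and energies are given in electronic energy at B3LYP-D3(BJ)/def2-SVP in the gas phase, unless something else is named, and a barrier is counted from the minimum at the reactant end of the path. The thing to look at near the start of the stretch is the distance from C7 to its old and new partners: 4% into the stretch of the path in which the bonds change, the electronic energy at B3LYP-D3(BJ)/def2-SVP in the gas phase stands at 44.5 kcal/mol above the minimum at the reactant end of the path; C5-C7 is 2.50 Å long (bond order 0.02), C4-C7 is 1.58 Å long (0.90). Where is the top? The calculation gives a 72.5 kcal/mol barrier in electronic energy above the minimum at the reactant end of the path at B3LYP-D3(BJ)/def2-SVP in the gas phase. On the same geometries it gives a 69.1 kcal/mol barrier in electronic energy above the minimum at the reactant end of the path at ωB97M-V/def2-TZVP//B3LYP-D3(BJ)/def2-SVP in the gas phase. On the height: the blind forecast of 40.0 kcal/mol for the barrier in electronic energy above the minimum at the reactant end of the path at B3LYP-D3(BJ)/def2-SVP in the gas phase lies 32.5 kcal/mol under the calculated value. On the place of the top, the transition state lies at 58% of the stretch of the path in which the bonds change, and the blind forecast that the transition state would be late does not hold: judged by how far the bond changes have come, the transition state is central.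

Next, the two bonds of C7 each have a midpoint on the path: C4-C7 is half changed at 48% of the stretch of the path in which the bonds change, and C5-C7 is half changed at 62% of that stretch. On the sequence: the blind forecast that C4-C7 would change before C5-C7 along the path has the numbers leaning its way: they put C4-C7 ahead, though not by enough on every measure for a firm call. On the shape of the path: the forecast that the path would run in two stages does not hold: the path has a single stage.

Finally, the same two distances at the product end of the stretch, where C7 stands on C5: 99% into the stretch of the path in which the bonds change, the electronic energy at B3LYP-D3(BJ)/def2-SVP in the gas phase stands at 49.4 kcal/mol above the minimum at the reactant end of the path; C5-C7 is 1.62 Å long (bond order 0.88), C4-C7 is 2.35 Å long (0.04).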